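`C/[N:7]=[N+:3](\C)[N-:4]C(=O)CC#N.CS[C:2]#[CH:6]`

Bonds to make and break, by label, with N7, N3 and N4 on one side and C2 and C6 on the other: `C/[N:7]=[N+:3](\C)[N-:4]C(=O)CC#N.CS[C:2]#[CH:6]>>CS[C:2]1=[CH:6][N:7](C)[N:3](C)[N:4]1C(=O)CC#N`. As drawn, from left to right, this step is a 1,3-dipolar cycloaddition of an azimine to an alkyne.

Two bonds form: N7-C6, which reaches the hydrogen-bearing alkyne carbon, and N4-C2, which reaches the sulfur-bearing one. No atom is cut away from its partner on either side of the arrow. N7-N3 drops to a single bond, and C6-C2, a triple bond in the alkyne, is a double bond in the product.

The left-hand molecule is an open chain of three nitrogens. N7, at one end, carries a methyl group and is double-bonded to N3. N3, the middle atom, carries a second methyl group and the formal plus charge. N4, at the other end, carries the formal minus charge and an acyl group: a carbonyl carbon joined to a methylene carbon that bears a cyano group. The right-hand molecule is a terminal alkyne, with a hydrogen on C6 and a methylthio group on C2.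

The product is one neutral molecule with a five-membered ring of three nitrogens and two carbons. Each ring nitrogen has three single bonds and zero formal charge.

One set of geometries, optimised at B3LYP-D3(BJ)/def2-SVP, serves both levels; reaction energies are differences between the separate, relaxed molecules of the two sides; the comparison is of electronic energies in the gas phase. This step's reaction energy reads -59.2 kcal/mol at M06-2X/def2-TZVP and -62.0 kcal/mol at ωB97M-V/def2-TZVP; the shift is -2.8 kcal/mol. In this class, with 413 steps counted, the shift has a median of -2.8 kcal/mol, eight of ten from -3.7 kcal/mol to -1.8 kcal/mol; this step is among those counted and lies inside that span. Given a further step of the class, the class's rule gives its reaction energy at ωB97M-V/def2-TZVP as the one at M06-2X/def2-TZVP less 2.8 kcal/mol, with a margin of 1.0 kcal/mol, that span's farthest reach from its median; the margin is on the shift between the two levels alone, not on how accurate either level is. On this step -59.2 kcal/mol less 2.8 kcal/mol gives -62.0 kcal/mol, which is the value computed at ωB97M-V/def2-TZVP to the tenth.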